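In the reaction `[CH:7]#[N+:2][NH-:3].CCOC(=O)C[C:5]#[CH:6]>>CCOC(=O)C[c:5]1[cH:7][n:2][nH:3][cH:6]1`, two bonds have to be made, C7-C5 and N3-C6, and none has to be broken. One reactant, `[CH:7]#[N+:2][NH-:3]`, is a chain of three heavy atoms: C7 carries a hydrogen and a triple bond to the positively charged N2, and N2 is joined to N3, which carries a hydrogen and the negative charge. The other, `CCOC(=O)C[C:5]#[CH:6]`, has its triple bond between C5 and C6; C5 carries a methylene group that leads on to the ethyl ester group, and C6 carries a hydrogen. C7 and N3 are the two ends of the chain, and C5 and C6 are the two carbons of the triple bond, so the two new bonds close a ring through C7, N2, N3, C6 and C5. The product, `CCOC(=O)C[c:5]1[cH:7][n:2][nH:3][cH:6]1`, has a five-membered ring. C7-N2 and C5-C6, the two triple bonds as drawn, are ring bonds there; the methylene group with its ester stays on C5, and the hydrogen stays on N3. The step drawn here, read from left to right, is a 1,3-dipolar cycloaddition of a nitrile imine to an alkyne.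

Energies and bond orders come in from here. Unless something else is named, barriers are counted from the complex of the two partners and given in electronic energy, in the gas phase, at B3LYP-D3(BJ)/def2-SVP. Bond orders are Wiberg bond orders in the IAO basis and charges are IAO charges. The atom pairs to watch are C7 with C5 and N3 with C6. What distances and bond orders do these two pairs show near the start of the stretch of the path in which the bonds change? At 2% of the stretch of the path in which the bonds change, the electronic energy at B3LYP-D3(BJ)/def2-SVP in the gas phase is 10.9 kcal/mol above the complex of the two partners, with C7-C5 at 2.62 Å (bond order 0.07), N3-C6 at 2.60 Å (0.08).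

Where does the transition state lie? The transition state lies at 22% of the stretch of the path in which the bonds change.

How high does it stand? The climb comes out in the calculation as a 14.6 kcal/mol barrier at B3LYP-D3(BJ)/def2-SVP in the gas phase, in electronic energy, above the complex of the two partners. Beside it stands a 15.3 kcal/mol barrier at ωB97M-V/def2-TZVP//B3LYP-D3(BJ)/def2-SVP in the gas phase, in electronic energy, above the complex of the two partners.

How far have the two forming bonds come at that saddle point? At the transition state the two forming bonds stand, on average, at 17% of their change in bond order; under 40% counts as early and over 60% as late, so it is early; the per cent of the stretch measures something else, the place on the way.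

What do C7-C5 and N3-C6 show beyond the transition state? At 49% of the stretch of the path in which the bonds change, the electronic energy at B3LYP-D3(BJ)/def2-SVP in the gas phase is 1.7 kcal/mol below the complex of the two partners, with C7-C5 at 1.96 Å (bond order 0.67), N3-C6 at 2.11 Å (0.59). The path goes on beyond the point at 49% of that stretch: the energy there is still 99.3 kcal/mol above the minimum at the product end of the path. For the step as drawn, the calculation finds a -101.0 kcal/mol reaction energy at B3LYP-D3(BJ)/def2-SVP in the gas phase, in electronic energy, between the minima at the two ends of the path.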